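`C[C:6](=[O:5])[C:4](c1cccnc1)=[C:9]=[O:7].CO[C:2]#[CH:1]>>CO[c:2]1[o:5][c:6](C)[c:4](-c2cccnc2)[c:9](=[O:7])[cH:1]1`

`C[C:6](=[O:5])[C:4](c1ccccn1)=[C:9]=[O:7].CO[C:2]#[CH:1]>>CO[c:2]1[o:5][c:6](C)[c:4](-c2ccccn2)[c:9](=[O:7])[cH:1]1`

The two reactions drawn here belong to one class: read from left to right, each is a [4+2] cycloaddition of an alpha-oxoketene with an alkyne to a 4H-pyran-4-one.

The single change between the two structures is the place of the ring nitrogen in the pyridyl group on C4. In the 3-pyridyl member, one ring carbon stands between that nitrogen and the ring carbon bonded to C4; in the 2-pyridyl member, the nitrogen is bonded directly to the ring carbon bonded to C4. Everything else in the two alpha-oxoketenes is drawn alike. C4 is double-bonded to C9, and C9 is double-bonded to O7, forming the ketene unit. C4 is also single-bonded to C6, the carbonyl carbon of an acetyl group, whose oxygen is O5. The alkyne is the same molecule in both reactions, with a methoxy group on C2 and a hydrogen on C1.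

In both reactions, O5-C2 forms and C9-C1 forms, and no bond breaks. O5-C6 drops to a single bond, C4-C9 drops to a single bond, C6-C4 rises to a double bond, and C2-C1 is drawn double in place of triple. C4 is an end of neither new bond; it stands next to C9, an end of C9-C1, and next to C6.

Each product holds a six-membered ring with one ring oxygen. In that ring, O5 links C2 and C6; C6 bears the methyl group, C4 the pyridyl group, C9 the carbonyl oxygen O7, C1 a hydrogen and C2 the methoxy group.

All barriers here are electronic energies from one level, B3LYP-D3(BJ)/def2-SVP; the energies in both media rest on the geometries optimised in the gas phase; no lower barrier is named where the two lie within 1.0 kcal/mol; for either member a barrier is the height above the separated molecules. The barriers in the gas phase are 5.6 kcal/mol for the 3-pyridyl member and 8.5 kcal/mol for the 2-pyridyl member; the 3-pyridyl member's is the lower by 2.9 kcal/mol. In a conductor-like polarizable continuum model of toluene, the 3-pyridyl member has a barrier of 6.9 kcal/mol and the 2-pyridyl member one of 9.7 kcal/mol: the two lie 2.8 kcal/mol apart, and the 3-pyridyl member has the lower barrier. Going from the gas phase to the conductor-like model of toluene, the barrier of the 3-pyridyl member moves by +1.3 kcal/mol, that of the 2-pyridyl member by +1.2 kcal/mol; taken as the 2-pyridyl member's barrier less the 3-pyridyl member's, the gap is +2.9 kcal/mol in the gas phase and +2.8 kcal/mol in the conductor-like model of toluene, a move of 0.1 kcal/mol. Over 301 counted pairs, made of 218 reactions of this class, the same change of medium moves a barrier by 1.4 kcal/mol in the median and a pair's gap by 0.2 kcal/mol, sizes without sign; eight of ten gaps move by 0.4 kcal/mol or less; of the 196 pairs with a called gap in the gas phase the order is the same in the conductor-like model of toluene for 181, the other way round for none and too close to call for 15; this pair is one of those counted. Turning to a further pair of the class, the gap in the conductor-like model of toluene is usually found within 0.4 kcal/mol of the gap in the gas phase; the barriers themselves move at least twice as far: 1.4 kcal/mol in the median against 0.2 kcal/mol; the 0.4 kcal/mol comes from the spread of the gaps' moves and says nothing of the error of the continuum model. For this pair the gap's move is 0.1 kcal/mol: within the 0.4 kcal/mol that covers eight cases of ten; the pair's order holds: the 3-pyridyl member has the lower barrier in the gas phase and in the conductor-like model of toluene.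

How often such an estimate holds was counted on some computed cases of the class; for further cases it may hold less often.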